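Bonds to make in `C[N+:2](=[CH2:4])[N-:1]C(=O)c1ccccc1.FC[C:6]#[CH:5]>>C[N:2]1[CH2:4][C:6](CF)=[CH:5][N:1]1C(=O)c1ccccc1`: C4-C6 and N1-C5. As drawn, from left to right, this step is a 1,3-dipolar cycloaddition of an azomethine imine to an alkyne. Bonds to break: none outright, but C4-N2 drops to a single bond and C6-C5 drops to a double bond.

Left side, the azomethine imine: N2 carries a methyl group and the formal plus charge, and it is double-bonded to C4, a methylene carbon with two hydrogens. N2 is singly bonded to N1, which carries the formal minus charge and a benzoyl group. The other reactant is a terminal alkyne: C5 has one hydrogen, C6 carries a fluoromethyl group, and the two carbons are triply bonded.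

Right side: one neutral molecule, with no formal charges on it. Its five-membered ring runs N1, N2, C4, C6, C5 and back to N1, and the ring's one double bond is C6-C5. Orientation as drawn: C4, the methylene end of the azomethine imine, bonds to C6, the alkyne carbon with the substituent. N1, the end with the benzoyl group, bonds to C5, the terminal carbon. In the product, N1 is an amide nitrogen, with the carbonyl of the benzoyl group directly on it. C4 is a ring methylene between N2 and C6.

The comparison is of electronic energies in the gas phase; a reaction energy is the difference between the separate, relaxed molecules of the two sides; both levels are run on one set of geometries, from B3LYP-D3(BJ)/def2-SVP. From B3LYP-D3(BJ)/def2-SVP to B3LYP-D3(BJ)/def2-TZVP this step's reaction energy goes from -64.7 kcal/mol to -57.0 kcal/mol; the shift is +7.7 kcal/mol. Among the 448 steps counted for this class, the same change of level shifts the reaction energy by +9.2 kcal/mol in the median, by +8.2 kcal/mol to +10.2 kcal/mol in eight of ten; this step, one of those counted, lies under that span. With a further step of this class in hand, its reaction energy at B3LYP-D3(BJ)/def2-SVP plus 9.2 kcal/mol stands for the one at B3LYP-D3(BJ)/def2-TZVP, with a margin of 1.0 kcal/mol, that span's farthest reach from its median; such a margin covers the move from one level to the other and says nothing of the error left at the second. For this step the rule yields -64.7 kcal/mol plus 9.2 kcal/mol, that is -55.5 kcal/mol; the calculation at B3LYP-D3(BJ)/def2-TZVP has -57.0 kcal/mol, a gap of 1.5 kcal/mol, outside the margin; without the median shift the two values lie 7.7 kcal/mol apart.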